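`Fc1c(F)c(F)c([C:7]([CH:9]=[C:5]=[O:4])=[O:8])c(F)c1F.C[C:3]#[C:2]C`

Two bonds have to be made, O8-C3 and C5-C2, and no bond is broken outright, as the reaction drawn in full makes plain: `Fc1c(F)c(F)c([C:7]([CH:9]=[C:5]=[O:4])=[O:8])c(F)c1F.C[C:3]#[C:2]C>>C[c:3]1[o:8][c:7](-c2c(F)c(F)c(F)c(F)c2F)[cH:9][c:5](=[O:4])[c:2]1C`. One partner is `Fc1c(F)c(F)c([C:7]([CH:9]=[C:5]=[O:4])=[O:8])c(F)c1F`, a ketene with an acyl group on its carbon end: O4, C5 and C9 form the ketene unit, C9 bears one hydrogen and is joined to C7, and C7 carries O8 and a pentafluorophenyl group. The other partner is `C[C:3]#[C:2]C`, an alkyne whose triple bond runs between C3 and C2, with one methyl group on each of these two carbons. The product is `C[c:3]1[o:8][c:7](-c2c(F)c(F)c(F)c(F)c2F)[cH:9][c:5](=[O:4])[c:2]1C`.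

The step drawn here, read from left to right, is a [4+2] cycloaddition of an alpha-oxoketene with an alkyne to a 4H-pyran-4-one.

The product holds a six-membered ring with one oxygen atom in it. Going round from O8, the ring runs through C3, C2, C5, C9 and C7, and C7 closes back onto O8. The new bond O8-C3 joins the oxygen of the ketone to one alkyne carbon. The new bond C5-C2 joins the ketene carbon that bears O4 to the other alkyne carbon. The remaining changes in the drawn structures lie along the same ring. O8-C7, a double bond in the ketene partner, drops to a single bond. C9-C5, also a double bond there, drops to a single bond. C7-C9 starts as a single bond and rises to a double bond. C3-C2 goes from a triple bond to a double bond.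

The groups at the reacting atoms are few. C3 and C2 each carry a methyl group, and these stay in place in the product, on neighbouring ring carbons. C5 carries O4 on both sides of the arrow. C9 bears its hydrogen on both sides. C7, the carbon next to O8, carries the pentafluorophenyl group, whose ring has fluorine at all five free positions, so both ring positions beside the carbon bonded to C7 bear fluorine.

Energies are electronic, at B3LYP-D3(BJ)/def2-SVP in the gas phase, counted from the complex of the two partners; how far a bond has come means the share made of its change in Wiberg bond order between the path's two ends. The barrier comes to 19.0 kcal/mol, the reaction energy to -54.6 kcal/mol. The saddle point has O8-C3 at 2.43 Å (bond order 0.09) and C5-C2 at 1.83 Å (bond order 0.51). The 102 steps of its class, computed alike, have a median of 24% for how far the two forming bonds have come at the saddle point, and eight of ten lie between 15% and 27%; here it is 28% on the mean: this step lies at the upper edge of that span, within a point of its end. These steps split at their median reaction energy, -58.8 kcal/mol: the more downhill half has its saddle points at a median of 21%, the other half at 26%: in this class the bonds have come less far at the saddle points of the more downhill steps; this step is of the less downhill half. From class to class: of the 116 classes computed alike, the third whose median reaction energies are the most downhill (-107.7 kcal/mol to -31.9 kcal/mol) has its classes' saddle points at a median of 27%, the middle third 40%, the third at the uphill end (-6.0 kcal/mol to +37.8 kcal/mol) 51%; this step's class, at -58.8 kcal/mol, is of the first third; for related steps textbooks know this direction, the more downhill the earlier the saddle point, as the Hammond postulate. Of every 100 steps of this step's class 0 have the bond in O8-C3's place further along at the saddle point, 81 the one in C5-C2's place, and in 19 the two are level or no call can be made; in this step C5-C2 is the further along. In this step's class the bonds have come within 9 points of the class's median in eight of ten or more of the steps: so much to allow for on a next step of the class; less far the more downhill that next step is.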